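Notes to self on one rearrangement, forecast against calculation. What the forecaster could see: the two drawn structures, reactant `C[CH:7](O[CH:4]=[O:1])[C:5](N)=O` and product `C[CH:7]1O[CH:4]1[O:1][C:5](N)=O`, the bonds that change, the level of theory and the medium. What it could not see: any energy, any length, any bond order from the calculation.

Reading the drawings myself. C7 carries a methyl group, the ester oxygen and the amide carbon C5. The ester oxygen leads on to the formyl carbon C4, which bears the carbonyl oxygen O1. In the product C7 and C4 are joined, so they sit with the ester oxygen in a three-membered ring. C4-C7 forms. C5-O1 forms as well. C7-C5 breaks. C4-O1 drops to a single bond. The amide carbon keeps its nitrogen and its own carbonyl oxygen throughout. At the saddle point the reacting atoms C7, C4, O1 and C5 make up a ring of four atoms.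

Now the forecast. The forecaster pictured a single coupled motion, with the amide group passing from carbon to oxygen while the small ring closes. It reasoned that cutting a carbon-carbon single bond to an amide carbon would be costly. It thought that closing a three-membered ring would add to the price. It also argued that the small cyclic array of changing bonds would give poor overlap at the saddle point. The forecaster thought that the amide nitrogen could steady positive character growing on C5, and that the ester oxygen could help at C4 and C7. The forecaster judged that no group would open an easy route, and that the absence of solvent would leave charge separation unassisted. From all this it guessed a barrier of the kind it thought usual for acyl shifts with ring closure. On the look of the transition state, the forecaster reasoned that making and breaking would be coupled and that the overall energy change would not be strong in either direction. It expected a central transition state for those reasons. It expected C7-C5 to be stretched beyond a normal single bond there, and it expected C4-C7 to be still long.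

On to the calculation, geometry to begin with. The breaking bond starts as C7-C5 at 1.55 Å at the reactant end of the path, and the optimised saddle point has C7-C5 at 2.19 Å at the transition state. The forecast of 2.12 Å for C7-C5 came out 0.07 Å too short, which counts as a hit. The ring-closing bond appears at the saddle point as C4-C7 at 1.68 Å, on its way to C4-C7 at 1.46 Å at the product end of the path. For this distance, the blind forecast of 2.02 Å for C4-C7 at the transition state came out 0.34 Å too long. The third bond of the set is C5-O1 at 1.95 Å.

A convention before the bond orders: charges are IAO charges and bond orders are Wiberg bond orders in the IAO basis, at B3LYP-D3(BJ)/def2-SVP. Expressed as progress, C7-C5 has made 73% of its change in bond order at the transition state, while C4-C7 has made 54% of its change in bond order. For the bond to oxygen, C5-O1 has made 27% of its change in bond order. As for the sequence, along the path C7-C5 changes before C5-O1, and along the path the bonds change in one stage. On average the three forming and breaking bonds stand at 51% of their change in bond order at the transition state. Where the saddle point lies on the path: the blind forecast that the transition state would be central holds: the transition state is central.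

The energy comes at the end of these notes. Convention: unless something else is named, an energy here is an electronic energy at ωB97M-V/def2-TZVP on geometries from B3LYP-D3(BJ)/def2-SVP in the gas phase, and a barrier is counted from the minimum at the reactant end of the path. The end points of the path are separated by a reaction energy in electronic energy between the minima at the two ends of the path at ωB97M-V/def2-TZVP//B3LYP-D3(BJ)/def2-SVP in the gas phase that comes to 22.4 kcal/mol. At this level the overall energy change is more uphill than the forecaster expected. The climb to the saddle point comes out as a barrier of 99.3 kcal/mol in electronic energy above the minimum at the reactant end of the path at ωB97M-V/def2-TZVP//B3LYP-D3(BJ)/def2-SVP in the gas phase. The blind forecast of 55.0 kcal/mol for the barrier in electronic energy above the minimum at the reactant end of the path at ωB97M-V/def2-TZVP//B3LYP-D3(BJ)/def2-SVP in the gas phase came out 44.3 kcal/mol too low.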